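A: The problem. Take `OC([CH:2]=[O:3])[C:7]1([OH:4])O[CH2:1]1>>OC1[CH:2]([OH:3])[CH2:1]O[C:7]1=[O:4]`. How high is the barrier, and is the transition state early, central or late? For the convention, the level is B3LYP-D3/TZVP in the gas phase and the energies are given in electronic energy, unless something else is named; a barrier is counted from the reactant as the data set optimised it on its own. The energies are the RGD1 data set's own, at B3LYP-D3/TZVP; the set assigned the saddle point to this reaction with a trained classifier and reports no path followed from it at a DFT level; bond orders and charges are ours, at B3LYP-D3(BJ)/def2-SVP on the data set's geometries.

B: Read the structures before anything else. What is bonded to what?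

A: In the reactant C7 is a carbon of a three-membered ring made of C7, C1 and an oxygen. C7 also carries the hydroxyl group O4-H4 and a carbon that bears a hydroxyl group and the aldehyde group C2-O3. In the product a five-membered ring holds C7, that carbon, C2, C1 and the ring oxygen.

B: So which bonds change?

A: C1-C7 breaks and C2-C1 forms. O4-H4 breaks and O3-H4 forms. C7-O4 rises to a double bond, and C2-O3 drops to a single bond.

B: And the reacting atoms at the saddle point?

A: C1, C2, O3, H4, O4 and C7 form a ring of six atoms. What is open is how far each bond has come there. For that we need definitions: bond orders are Wiberg bond orders in the IAO basis and charges are IAO charges, at B3LYP-D3(BJ)/def2-SVP on the data set's geometries.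

B: Begin with the hydrogen. Where does H4 sit between the two oxygens?

A: The calculation gives O3-H4 measuring 1.11 Å at the transition state and O4-H4 measuring 1.40 Å. In shares of change, O3-H4 has made 64% of its change in bond order, and O4-H4 has made 65% of its change in bond order.

B: And the methylene carbon C1, between C7 and C2?

A: The calculation gives C1-C7 measuring 1.72 Å and C2-C1 measuring 2.45 Å. For the shares, C1-C7 has made 45% of its change in bond order, and C2-C1 has made 26% of its change in bond order.

B: How do the hydrogen and the carbon compare?

A: O3-H4 is further along than C2-C1 at the transition state, and at the transition state, O4-H4 is further along than C1-C7.

B: What of the two carbon-oxygen bonds?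

A: The calculation gives a C7-O4 bond order of 1.34 at the transition state and a C2-O3 bond order of 1.44.

B: Then where does the saddle point stand overall?

A: By the calculation, on average the four forming and breaking bonds stand at 50% of their change in bond order, and the transition state is central.

B: Now the height.

A: The calculation gives a barrier of 47.3 kcal/mol in electronic energy at B3LYP-D3/TZVP in the gas phase (above the reactant as the data set optimised it on its own).

B: And the two sides against each other?

A: It gives a reaction energy of -32.3 kcal/mol in electronic energy at B3LYP-D3/TZVP in the gas phase (between the molecules of the two sides, each as the data set optimised it on its own).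

B: The way back?

A: That comes out as a 79.6 kcal/mol reverse barrier in electronic energy at B3LYP-D3/TZVP in the gas phase (above the product as the data set optimised it on its own).

Answer: a barrier of 47.3 kcal/mol in electronic energy at B3LYP-D3/TZVP in the gas phase (above the reactant as the data set optimised it on its own); a central transition state.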